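`C[C:2](=[O:8])[C:10](C1OCCO1)=[C:9]=[O:4].C[C:5]#[CH:1]`

Two bonds have to be made, O8-C5 and C9-C1, and none has to be broken outright in the reaction `C[C:2](=[O:8])[C:10](C1OCCO1)=[C:9]=[O:4].C[C:5]#[CH:1]>>C[c:2]1[o:8][c:5](C)[cH:1][c:9](=[O:4])[c:10]1C1OCCO1`. The step drawn here, read from left to right, is a [4+2] cycloaddition of an alpha-oxoketene with an alkyne to a 4H-pyran-4-one. The left side holds two molecules. The first, `C[C:2](=[O:8])[C:10](=[C:9]=[O:4])C1OCCO1`, has three partners at C10: the ketene carbon C9, which carries O4 by a double bond; the acetyl carbon C2, which bears a methyl group and the oxygen O8; and the carbon of a five-membered dioxolane ring that stands between the two oxygens of that ring. The second, `[CH:1]#[C:5]C`, is propyne, in which C5 bears the methyl group, C1 bears the terminal hydrogen, and a triple bond joins them. The right side holds one molecule, `C[c:5]1[cH:1][c:9](=[O:4])[c:10](C2OCCO2)[c:2](C)[o:8]1`, with a six-membered ring running O8, C2, C10, C9, C1, C5 and back to O8. The new bond O8-C5 joins the acetyl oxygen to the methyl-bearing alkyne carbon. The new bond C9-C1 joins the ketene carbon to the hydrogen-bearing alkyne carbon. O8-C2 drops to a single bond, and C2-C10 rises to a double bond. C10-C9 drops to a single bond. C5-C1, triple on the left, is a double bond on the right. C9, bonded to C10, C1 and O4, is the carbonyl carbon of the ring. One set of geometries, optimised at B3LYP-D3(BJ)/def2-SVP, serves both levels; all energies are electronic energies in the gas phase; each reaction energy is taken between the separate, relaxed molecules of the two sides. For this step the calculation gives a reaction energy of -64.4 kcal/mol at B3LYP-D3(BJ)/def2-SVP and of -56.4 kcal/mol at B3LYP-D3(BJ)/def2-TZVP; the shift is +8.0 kcal/mol. Within the class, over 277 counted steps, shifts run from +7.0 kcal/mol to +8.8 kcal/mol in eight cases of ten, with a median of +7.7 kcal/mol; this step is among those counted and lies inside that span. On a further step of the class, add 7.7 kcal/mol to its reaction energy at B3LYP-D3(BJ)/def2-SVP to estimate the one at B3LYP-D3(BJ)/def2-TZVP; 1.1 kcal/mol is the margin (how far that span reaches from its median); such a margin covers the move from one level to the other and says nothing of the error left at the second. Worked on this step, -64.4 kcal/mol plus 7.7 kcal/mol makes -56.7 kcal/mol, where B3LYP-D3(BJ)/def2-TZVP gives -56.4 kcal/mol; the difference, 0.3 kcal/mol, is inside the margin.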